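`[CH3:9][OH:3].FC(F)[C:1](c1ccccn1)=[O:5]`

The carbonyl carbon C1 of the ketone carries O5 as its double-bonded oxygen, a difluoromethyl group and a pyridine ring. The carbon of the difluoromethyl group bears two fluorines and one hydrogen. The ring is attached to C1 through the ring carbon next to the ring nitrogen. This pyridine ring has six ring atoms, one of them nitrogen. Neither C1 nor O5 holds a hydrogen in the ketone. The other molecule is methanol: C9 is its methyl carbon, with three hydrogens, among them H9, and O3 is its hydroxyl oxygen, bonded to C9 and holding H3 as its one hydrogen.

The step as drawn runs `[CH3:9][OH:3].FC(F)[C:1](c1ccccn1)=[O:5]>>[CH2:9]=[O:3].FC(F)[C@@H:1](c1ccccn1)[OH:5]`.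

As drawn, from left to right, this step is an uncatalysed transfer of two hydrogens from an alcohol to a carbonyl group.

Comparing the two sides of the drawing, H9 moves from C9 to C1, and H3 moves from O3 to O5. Two bonds form, H9-C1 and H3-O5, and two break, H9-C9 and O3-H3. In the drawn structures C9-O3 rises to a double bond, giving formaldehyde, and C1-O5 drops to a single bond, giving a secondary alcohol. The difluoromethyl group and the ring stay on C1 on both sides, and C1 then bears four different groups. What remains open is the energy of this exchange and the place of its highest point on the path.

What follows is electronic energy at B3LYP-D3(BJ)/def2-SVP in the gas phase wherever nothing else is named, with each barrier counted from the complex of the two partners. The bond orders are of Wiberg's kind, in the IAO basis and the charges are IAO charges. Along the path the bonds change in one stage.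

The atoms to look at are H9 and H3. 23% into the stretch of the path in which the bonds change, the electronic energy at B3LYP-D3(BJ)/def2-SVP in the gas phase stands at 18.5 kcal/mol above the complex of the two partners; H9-C1 is 1.72 Å long (bond order 0.10), H3-O5 is 1.51 Å long (0.15), H9-C9 is 1.12 Å long (0.84), O3-H3 is 0.98 Å long (0.73).

Where does the transition state lie? The transition state lies at 48% of the stretch of the path in which the bonds change.

How high does the transition state stand? The climb comes out as a barrier of 31.4 kcal/mol in electronic energy above the complex of the two partners at B3LYP-D3(BJ)/def2-SVP in the gas phase. Beside it stands a barrier of 35.5 kcal/mol in electronic energy above the complex of the two partners at ωB97M-V/def2-TZVP//B3LYP-D3(BJ)/def2-SVP in the gas phase.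

How far have the bond changes come at the transition state? Judged by how far the bond changes have come at the transition state, 51% on average (under 40% early, over 60% late), the transition state is central; the per cent of the stretch says where it lies on the way, which is another measure.

The atoms to look at now are C1 and O5, which receive H9 and H3. 50% into the stretch of the path in which the bonds change, the electronic energy at B3LYP-D3(BJ)/def2-SVP in the gas phase stands at 31.2 kcal/mol above the complex of the two partners; H9-C1 is 1.30 Å long (bond order 0.50), H3-O5 is 1.15 Å long (0.48), H9-C9 is 1.37 Å long (0.42), O3-H3 is 1.23 Å long (0.39).

At 50% of that stretch the path is not yet at its end: the energy there lies 29.2 kcal/mol above the minimum at the product end of the path. The calculation gives a reaction energy in electronic energy between the minima at the two ends of the path at B3LYP-D3(BJ)/def2-SVP in the gas phase that comes to 2.0 kcal/mol.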